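`CO[B:3](OC)[C:8](C)(C)[C:7](CC#N)=[O:1]`

Let us start with what stands on the board. B3 is a boron atom carrying two methoxy groups, and it is bonded to C8. C8 carries two methyl groups and is bonded to the carbonyl carbon C7, whose oxygen is O1. C7 also carries a methylene group that ends in the cyano group. Here is the step as drawn: `CO[B:3](OC)[C:8](C)(C)[C:7](CC#N)=[O:1]>>CO[B:3](OC)[O:1][C:7](CC#N)=[C:8](C)C`. Reading it from left to right, B3-O1 forms and B3-C8 breaks, while C8-C7 rises to a double bond and C7-O1 drops to a single bond.

The step drawn here, read from left to right, is a 1,3-shift of boron from carbon to oxygen in an alpha-boryl ketone.

We found the saddle point and the minima on both sides by optimising at B3LYP-D3(BJ)/def2-SVP. The two other levels on our board, B3LYP-D3(BJ)/6-31G(d) and ωB97M-V/def2-TZVP, are single points on those geometries. What do we want to ask of them? How high is the barrier for taking boron from C8 to O1? By how much does that number differ from level to level? And what does each level give for the reaction energy?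

Let us fix one convention now: unless the sentence names something else, read every energy as electronic energy at B3LYP-D3(BJ)/def2-SVP in the gas phase and every barrier as measured from the reactant at its lowest located minimum.

We begin with a change of basis set, keeping the functional.

In electronic energy in the gas phase, the change from B3LYP-D3(BJ)/def2-SVP to B3LYP-D3(BJ)/6-31G(d)//B3LYP-D3(BJ)/def2-SVP moves the barrier, counted from the reactant at its lowest located minimum, by 0.4 kcal/mol: the two values count as about the same.

Now we change the functional and the basis set at once.

In electronic energy in the gas phase, the change from B3LYP-D3(BJ)/def2-SVP to ωB97M-V/def2-TZVP//B3LYP-D3(BJ)/def2-SVP lowers the barrier, counted from the reactant at its lowest located minimum, by 1.7 kcal/mol.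

And the barriers themselves, taking the levels in the same order? With the saddle point and the minima on both sides kept as optimised at B3LYP-D3(BJ)/def2-SVP, the barrier in electronic energy above the reactant at its lowest located minimum in the gas phase comes to 29.1 kcal/mol at B3LYP-D3(BJ)/def2-SVP, 29.5 kcal/mol at B3LYP-D3(BJ)/6-31G(d) and 27.4 kcal/mol at ωB97M-V/def2-TZVP.

Now we turn to the reaction energy, level by level. The step comes out with a reaction energy of -18.7 kcal/mol at B3LYP-D3(BJ)/def2-SVP in the gas phase, in electronic energy, between the reactant and the product, each at its lowest located minimum. Next on the board stands a reaction energy of -17.8 kcal/mol at B3LYP-D3(BJ)/6-31G(d)//B3LYP-D3(BJ)/def2-SVP in the gas phase, in electronic energy, between the reactant and the product, each at its lowest located minimum. Then comes a reaction energy of -17.2 kcal/mol at ωB97M-V/def2-TZVP//B3LYP-D3(BJ)/def2-SVP in the gas phase, in electronic energy, between the reactant and the product, each at its lowest located minimum.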